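Question: which bonds change in the reaction `O=[C:7]1N[CH2:3]1.N=[C:8]=[CH2:1]>>[H]/N=[C:8]1/[CH2:1][C:7](=O)N[CH2:3]1`, and what correction and what margin go with its barrier? `O=[C:7]1[CH2:3]N1` is a three-membered ring: C7 carries the carbonyl oxygen and the ring nitrogen, and C3 is a methylene carbon joined to that nitrogen and to C7. The ring nitrogen bears one hydrogen. `[CH2:1]=[C:8]=N` is a chain of three heavy atoms: the central carbon C8 stands doubly bonded to C1, a methylene end, and doubly bonded to a nitrogen that bears one hydrogen. What changes in this step is this: two carbon-carbon bonds form, a carbon-carbon bond breaks and a carbon-carbon double bond becomes a single bond; the class of this step holds steps that start from two molecules, taken from a public data set and computed anew, that share one pattern of such changes with it. In the steps of one class the same bonds change and the same ones share an atom; the members have at most 10 non-hydrogen atoms. C3-C7 breaks, which opens the three-membered ring between its two carbons. C3-C8 forms, joining the ring methylene carbon to the central carbon of the chain. C1-C7 forms, joining the methylene end to the carbonyl carbon. C1-C8 drops to a single bond. At the saddle point C3, C8, C1 and C7 make up a ring of four atoms. The product holds a new five-membered ring of C8, C1, C7, the nitrogen and C3, in which C8 now bears the doubly bonded nitrogen with its hydrogen, and C1 and C3 are both methylene carbons. B3LYP-D3(BJ)/def2-SVP, gas phase, for energies, geometries and harmonic frequencies alike; in this class two molecules meet at the saddle point, and both barriers count from the separated molecules. The energy that vibrations keep at absolute zero, the zero-point energy, differs between starting point and saddle point: that difference is added to the electronic barrier. +0.9 kcal/mol: that is the correction of this step, whose barrier is 33.9 kcal/mol in electronic energy and 34.8 kcal/mol with zero-point energy. 186 of this class's steps give a median correction of +0.9 kcal/mol; their middle four fifths span +0.1 kcal/mol to +1.5 kcal/mol; the step told here lies inside that range. To estimate a further step of this class, add 0.9 kcal/mol to its electronic barrier and expect to be within 0.8 kcal/mol, as for at least four in five counted steps. For this step the sum is 34.8 kcal/mol, the computed barrier 34.8 kcal/mol: a gap of 0.0 kcal/mol, inside the margin.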